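Groups on the reacting atoms, straight from the drawing: `N#Cc1cc[c:6]([CH-:4][O:5][CH2:2][CH:3]=[CH2:8])cc1>>N#Cc1cc[c:6]([C@H:4]([CH2:8][CH:3]=[CH2:2])[O-:5])cc1`. The left side is an anion with its formal negative charge on C4. C4 carries one hydrogen and is bound to O5 on one side and to C6 on the other. C6 is a carbon of a benzene ring, and the cyano group stands para to it, on the opposite ring carbon. O5 is an ether oxygen whose second substituent is an allyl group: C2 is the methylene bound to oxygen, C3 the inner alkene carbon with one hydrogen, C8 the terminal methylene of the alkene. Walk the chain from the anion: C4, O5, C2, C3, C8. Its ends are C4 and C8, and these are the atoms that the product joins.

Now the right side. C4 is bound to C8, O5 has lost C2, and the formal negative charge stands on O5, so the product is an alkoxide. The allyl group is still there, but attached through its other end: C8 is now the methylene on C4, C3 still carries one hydrogen, and C2 is the terminal methylene of the alkene. So the double bond has changed place within those three carbons. C4 now holds four different substituents, namely the aryl ring, O5, C8 and hydrogen, and the product is drawn with one configuration there. The cyano group and the ring are drawn the same on both sides.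

How high is the saddle point between these two structures? Each number in a solvent rests on single points at the gas-phase geometries, in electronic energy at B3LYP-D3(BJ)/def2-SVP, and is set against the gas phase; the barrier is counted from the minimum at the reactant end of the path; up to 0.5 kcal/mol counts as about the same. The calculation finds a barrier of 7.9 kcal/mol in the gas phase for this step. The conductor-like model raises the barrier by 3.4 kcal/mol in acetonitrile and raises it by 1.9 kcal/mol in toluene. SMD raises the barrier by 4.1 kcal/mol in acetonitrile and raises it by 2.1 kcal/mol in toluene. The two continuum models part most for acetonitrile: SMD gives a barrier 0.7 kcal/mol higher than the conductor-like model. Charges are IAO charges. The labelled atoms are, as drawn, C4, O5, the allyl carbons C2, C3 and C8, and the ring carbon C6; at them C8-C4 forms, C2-O5 breaks, C3-C2 rises to a double bond and C8-C3 drops to a single bond. The labelled atoms bear 0.15 e more charge, whatever its sign, at the transition state than at the reactant end of the path. In every 100 steps computed alike whose labelled atoms bear over 0.10 e more charge, signs aside, at the transition state, acetonitrile in the conductor-like model lowers the barrier in 64, raises it in 16 and leaves it about the same in 20: this step belongs to the 16 with the higher barrier; in SMD acetonitrile raises this step's barrier. With the geometries unchanged, a better level, ωB97M-V/def2-TZVP, gives this step a gas-phase barrier of 15.7 kcal/mol.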